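`CCC[C:4]1=[C:7](OC)[CH2:8][N:6]=[N:1][CH2:9]1`

You have a propyl chain on C4 and a methoxy group on C7, and a double bond joins these two carbons in the reactant of this step: `CCC[C:4]1=[C:7](OC)[CH2:8][N:6]=[N:1][CH2:9]1>>CCC[C:4]([C:7](OC)=[CH2:8])=[CH2:9].[N:6]#[N:1]`. Now walk round the ring with me. Next to C7 stands C8, a methylene carbon, and next to C4 stands C9, the other methylene carbon. What holds those two methylene ends to the rest? Each is bonded to a nitrogen, C8 to N6 and C9 to N1, and a double bond joins N6 and N1. Count the atoms and you get a six-membered ring of four carbons and two nitrogens. Neither nitrogen carries a substituent, and each methylene carbon carries just its two hydrogens.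

What leaves? Look at the right-hand side: `N#N` is dinitrogen, and both of its atoms come from the ring. The other product, `[CH2:9]=[C:4](CCC)[C:7](=[CH2:8])OC`, is an open-chain diene, with the methoxy group still on C7 and the propyl chain still on C4.

So which bonds must change? C8-N6 breaks and C9-N1 breaks, and those are the two bonds lost outright. No pair of atoms that was unbonded in the ring ends up bonded. What becomes of the rest of the ring? C8-C7 rises to a double bond and C4-C9 rises to a double bond, while C7-C4 drops to a single bond. N1-N6 becomes a triple bond. Trace the carbon skeleton for yourself: in the ring the double bond lies between C4 and C7, and in the diene the double bonds lie at the two ends, with C7-C4 as the single link between them.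

How high is the barrier on this path? No structure was relaxed in a solvent: each number there rests on single points at the gas-phase geometries and is set against the gas phase; energies are electronic, at B3LYP-D3(BJ)/def2-SVP, the barrier counted from the minimum at the reactant end of the path; 0.5 kcal/mol or less counts as about the same. For the step from the ring to the diene and dinitrogen, the calculation finds a barrier of 9.3 kcal/mol in the gas phase. For acetonitrile, the conductor-like model raises the barrier by 1.9 kcal/mol; SMD raises it by 2.4 kcal/mol. For toluene, the conductor-like model raises the barrier by 1.0 kcal/mol; SMD raises it by 1.3 kcal/mol. In the conductor-like model the barrier comes out 0.9 kcal/mol higher in acetonitrile than in toluene. By charge is meant the IAO charge. The labelled atoms are the ring atoms C4, C7, C8, C9, N1 and N6 as drawn: C8-N6 and C9-N1 break, C8-C7 and C4-C9 rise to double bonds, C7-C4 drops to a single bond, and N1-N6 becomes a triple bond. Signs aside, the labelled atoms bear about as much charge at the transition state as at the reactant end of the path. Take 100 steps computed alike whose labelled atoms bear about as much charge, signs aside, at the transition state: acetonitrile in the conductor-like model lowers the barrier in 51 of them, leaves it about the same in 33 and raises it in 16; this step is among the 16 with the higher barrier; in SMD acetonitrile raises this step's barrier.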